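`COC(=O)[N:1]=[S@:2](C)[CH2:8][CH:6]=[CH2:4]`

Two bonds are at stake, C4-N1 and C8-S2, in the reaction `COC(=O)[N:1]=[S@:2](C)[CH2:8][CH:6]=[CH2:4]>>COC(=O)[N:1]([CH2:4][CH:6]=[CH2:8])[S:2]C`. As drawn, from left to right, this step is a [2,3] rearrangement of an allyl sulfilimine to an N-allyl sulfenamide. In the reactant, S2 is a sulfur stereocentre that carries a double bond to N1, a methyl group and the allyl chain. N1 bears a methoxycarbonyl group, the ester group of a carbamate. The allyl chain runs from C8, the methylene on sulfur, through C6 to the terminal methylene C4, and the alkene is drawn between C4 and C6. C4-N1 forms, joining that terminal methylene to nitrogen. C8-S2 breaks, releasing the other end of the chain from sulfur. C4-C6 drops to a single bond, and C6-C8 rises to a double bond. In the product, N1 has three single bonds, to C4, to S2 and to the carbonyl carbon, C8 is the new terminal alkene methylene, and S2 has two neighbours, N1 and the methyl carbon. The geometries come from B3LYP-D3(BJ)/def2-SVP; the barriers, electronic energies in the gas phase, count from the reactant at its lowest located minimum. +4.5 kcal/mol: by so much this step's barrier moves from B3LYP-D3(BJ)/def2-SVP, 10.9 kcal/mol, to B3LYP-D3(BJ)/def2-TZVP, 15.4 kcal/mol. In its class the 70 steps computed alike have a median move of +3.6 kcal/mol; between +2.7 kcal/mol and +4.5 kcal/mol fall eight of ten moves: this step lies at the upper edge of that span. What to allow for on a next step of this class computed alike: 0.9 kcal/mol around the barrier at B3LYP-D3(BJ)/def2-SVP with the class's median added, as in eight of ten or more of these steps. Left as they are, this step's two barriers are 4.5 kcal/mol apart; counting the median in, the sum is 14.5 kcal/mol, the distance 0.9 kcal/mol: within the allowance. This step belongs to the 70 steps counted.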